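A: The forecaster had the two structures, the bonds that change, the level and the medium in front of it; it saw no number of the calculation.

B: Then start from what it saw.

A: The step as drawn is `C[C:4]([O:9][C@@H:6](c1cccc(C#N)c1)[CH:1]=[CH2:3])=[NH:2]>>C[C:4](=[O:9])[NH:2][CH2:3]/[CH:1]=[CH:6]\c1cccc(C#N)c1`.

B: What class is that?

A: As drawn, from left to right, this step is a [3,3]-sigmatropic rearrangement of an allylic imidate to an amide (the Overman type).

B: Read the atoms off the drawing for me.

A: C4 carries a methyl group, is double-bonded to the nitrogen N2 and is single-bonded to O9. O9 leads to C6, which also holds a hydrogen, the aryl ring with its meta cyano group, and the alkene carbon C1. C3 is the methylene end of that alkene. Counting along the chain from N2 through C4, O9, C6 and C1 to C3 gives six atoms, with N2 and C3 at its two ends.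

B: Which bonds have to change?

A: N2-C3 forms and O9-C6 breaks. C1-C3 drops to a single bond and C6-C1 rises to a double bond. N2-C4 drops to a single bond and C4-O9 rises to a double bond. The product then has N2 on C3, the alkene between C1 and C6, and the aryl ring on C6, with the alkene drawn cis.

B: What did the forecaster make of the aryl ring on C6?

A: The forecaster reasoned that the ring would stabilise positive character developing at C6 as O9-C6 lengthens. It reasoned that this would make the breaking of that bond easier. The forecaster assumed that the meta cyano group would blunt that help somewhat and leave it in place.

B: And the look of the transition state?

A: The forecaster pictured a dissociative transition state with N2-C3 longer than O9-C6. The forecaster argued that the stabilised amide would keep the transition state from drifting toward the product. The forecaster concluded that the transition state would be central, with bond breaking underway, the new bond long and the alkene shift incomplete.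

B: And the height of the barrier?

A: The forecaster thought the benzylic carbon would set the barrier for an uncatalysed thermal shift. It reasoned that the chair leading to the cis alkene would add a penalty to that.

B: Now the calculation. What stands at the top of the path?

A: The optimised saddle point has a single imaginary frequency of 444i cm-1. The path runs in one stage. The reacting atoms there form a ring of six atoms in a chair.

B: How is the motion shared out?

A: Of the stretching of the two forming and breaking bonds in the imaginary mode, N2-C3 makes up 49%.

B: Take the forming bond.

A: The product has N2-C3 at 1.45 Å at the product end of the path, and the saddle point has N2-C3 at 2.19 Å at the transition state. The forecast of 2.35 Å for N2-C3 is 0.16 Å longer than the calculated value.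

B: And the breaking bond?

A: Along the path this bond goes from O9-C6 at 1.44 Å at the reactant end of the path to O9-C6 at 1.93 Å at the transition state. The forecast of 2.05 Å for O9-C6 is 0.12 Å longer than the calculated value and counts as a hit.

B: How far have the bonds come at that point?

A: The bond orders are of Wiberg's kind, in the IAO basis and the charges are IAO charges, at B3LYP-D3(BJ)/def2-SVP. The two bonds drawn as forming and breaking carry a bond order of 0.30 for N2-C3 at the transition state and a bond order of 0.42 for O9-C6. Around the ring stand a bond order of 1.31 for C4-O9 and a bond order of 1.33 for C6-C1. The remaining two sides carry a bond order of 1.57 for N2-C4 and a bond order of 1.55 for C1-C3. N2-C3 has made 30% of its change in bond order, and O9-C6 has made 54% of its change in bond order. The two forming and breaking bonds have made 42% of their change in bond order on average, and the structure has a synchronicity of 0.72 at the transition state. The blind forecast that the transition state would be central holds: this is a central transition state.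

B: Now the energy.

A: What follows is electronic energy at ωB97X-D/def2-TZVP on geometries from B3LYP-D3(BJ)/def2-SVP in the gas phase, with each barrier counted from the reactant at its lowest located minimum, wherever nothing else is named. The step as a whole comes with a reaction energy of -19.8 kcal/mol in electronic energy between the reactant and the product, each at its lowest located minimum at ωB97X-D/def2-TZVP//B3LYP-D3(BJ)/def2-SVP in the gas phase.

B: Does the medium move the barrier?

A: At B3LYP-D3(BJ)/def2-SVP, in electronic energy, the SMD (solvation model based on density) continuum model of acetonitrile in place of the gas phase lowers the barrier, counted from the reactant at its lowest located minimum, by 2.4 kcal/mol. At B3LYP-D3(BJ)/def2-SVP, in electronic energy, the SMD (solvation model based on density) continuum model of toluene in place of the gas phase lowers the barrier, counted from the reactant at its lowest located minimum, by 1.1 kcal/mol.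

B: And the height itself?

A: Level after level on the same structures (the saddle point and the minima on both sides, from B3LYP-D3(BJ)/def2-SVP), the barrier in electronic energy above the reactant at its lowest located minimum in the gas phase reads 36.4 kcal/mol at B3LYP-D3(BJ)/def2-SVP, 38.3 kcal/mol at B3LYP/6-31G(d), 39.8 kcal/mol at PBE0-D3(BJ)/def2-SVP, 38.8 kcal/mol at PBE0-D3(BJ)/def2-TZVP and 42.1 kcal/mol at ωB97X-D/def2-TZVP. The blind forecast of 29.0 kcal/mol for the barrier in electronic energy above the reactant at its lowest located minimum at ωB97X-D/def2-TZVP//B3LYP-D3(BJ)/def2-SVP in the gas phase lies 13.1 kcal/mol under the calculated value.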